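`CC(=O)[C:5]1=[CH:8][C:4](=O)[C@@H:2]1F`

What sits on the four ring carbons? C5 carries the acetyl group and is doubly bonded to C8, which bears one hydrogen. C4 is the ring's carbonyl carbon. C2 carries the fluorine and one hydrogen, and it is bonded to both C4 and C5. So the fluorine stands on one end of the bond that is to go, and the acetyl group stands next to that end. The step as drawn is `CC(=O)[C:5]1=[CH:8][C:4](=O)[C@@H:2]1F>>CC(=O)/[C:5]([CH:8]=[C:4]=O)=[CH:2]\F`. The step drawn here, read from left to right, is an electrocyclic ring opening of a cyclobutenone to a vinylketene.

Does the drawing settle which bonds change? C4-C2 breaks. C4-C8 rises to a double bond and C5-C2 rises to a double bond, while C8-C5 drops to a single bond.

What should the fluorine do? The forecaster mistakenly reasoned that the fluorine had to turn inward toward the breaking bond; the drawn product has it trans to C8, so it turns outward. The forecaster argued that a lone-pair donor like fluorine should strongly resist that inward turn. The acetyl group was thought to ease the opening somewhat. On the premise of an inward turn, the barrier should then stand clearly above that of an opening with outward rotation. The forecaster assumed a reaction close to thermoneutral or mildly uphill; the transition state should then sit near the middle of the path. The forecaster pictured the bond breaking, the rotation at C2 and the shift of the double bonds as one concerted event. A smooth descent with no intermediate plateau should then come after the single saddle.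

Two conventions come first. Energies are given in electronic energy at B3LYP-D3(BJ)/def2-SVP in the gas phase, unless something else is named, and a barrier is counted from the minimum at the reactant end of the path, and the bond orders are of Wiberg's kind, in the IAO basis.

How long is C4-C2 near the start of the stretch? 4% into the stretch of the path in which the bonds change, the electronic energy at B3LYP-D3(BJ)/def2-SVP in the gas phase stands at 6.5 kcal/mol above the minimum at the reactant end of the path; C4-C2 is 1.65 Å long (bond order 0.84).

Where does the transition state lie? The transition state lies at 58% of the stretch of the path in which the bonds change. And C4-C2 itself? C4-C2 reaches half of its change at 55% of that stretch. The blind forecast that the transition state would be central holds: judged by how far the bond change has come at the transition state, 55% (under 40% early, over 60% late), the transition state is central; the per cent of the stretch says where it lies on the way, which is another measure.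

How high is that saddle? The calculation gives a barrier of 24.5 kcal/mol in electronic energy above the minimum at the reactant end of the path at ωB97M-V/def2-TZVP//B3LYP-D3(BJ)/def2-SVP in the gas phase. The geometry's level gives a barrier of 20.5 kcal/mol in electronic energy above the minimum at the reactant end of the path at B3LYP-D3(BJ)/def2-SVP in the gas phase. The blind forecast of 32.0 kcal/mol for the barrier in electronic energy above the minimum at the reactant end of the path at B3LYP-D3(BJ)/def2-SVP in the gas phase came out 11.5 kcal/mol too high.

On the form of the path, the blind forecast that the path would run in one stage holds: the path runs in one stage.

What remains of C4-C2 past the saddle? 75% into the stretch of the path in which the bonds change, the electronic energy at B3LYP-D3(BJ)/def2-SVP in the gas phase stands at 16.1 kcal/mol above the minimum at the reactant end of the path; C4-C2 is 2.24 Å long (bond order 0.21). The point at 75% of that stretch is not the path's end: its energy stands 24.6 kcal/mol above the minimum at the product end of the path. The step shows a reaction energy in electronic energy between the minima at the two ends of the path at B3LYP-D3(BJ)/def2-SVP in the gas phase that comes to -8.5 kcal/mol. At this level the step comes out downhill, below the forecaster's guess of close to thermoneutral or mildly uphill.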